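Which bonds change in this step, `C/C(OC(C)C)=[C:8]1/[CH2:4][C:2](=O)[O:1]1>>CC(OC(C)C)=[C:8]=[O:1].O=[C:2]=[CH2:4]`, and what stands on each side of the arrow?

Two bonds have to break, C4-C8 and C2-O1, and each of them is a single bond of the reactant's ring. The step drawn here, read from left to right, is a [2+2] cycloreversion of a 4-alkylidene beta-lactone to two ketenes.

The reactant, `C/C(OC(C)C)=[C:8]1/[CH2:4][C:2](=O)[O:1]1`, is one molecule, a lactone with a four-membered ring of one oxygen and three carbons. Its ring atoms carry the labels O1, C2, C4 and C8. C2 is the carbonyl carbon of the lactone, and its carbonyl oxygen stands outside the ring. C4 is a methylene group. C8 bears the alkylidene group: a double bond out of the ring to a carbon that carries a methyl group and an isopropoxy group.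

The product side holds two separate molecules. The substituted ketene `CC(=[C:8]=[O:1])OC(C)C` is built from C8, O1 and the alkylidene group, and in it O1-C8 rises to a double bond. The parent ketene `[CH2:4]=[C:2]=O` is built from C2, its carbonyl oxygen and C4, and in it C4-C2 rises to a double bond, with C4 as the methylene end. In the products, C8 and C2 each carry two double bonds: C8 to O1 and to the alkylidene carbon, C2 to C4 and to its oxygen.

Energies, geometries and harmonic frequencies alike come from B3LYP-D3(BJ)/def2-SVP, gas phase; the class is one in which one molecule becomes two; for both reaction energies the reactant side's energy is taken off the product side's: a difference between the separate, relaxed molecules of the two sides. This step's reaction energy: 37.7 kcal/mol in electronic energy, 32.6 kcal/mol with zero-point energy; the correction is -5.1 kcal/mol. Every vibration keeps some energy even at absolute zero, its zero-point energy; two molecules made from one have fewer vibrations together than the one had. Leaving the class aside and counting all 8,144 computed steps in which one molecule becomes two, none larger than 24 non-hydrogen atoms, the corrections centre on a median of -3.8 kcal/mol, with four in five between -5.0 kcal/mol and -2.4 kcal/mol; for a step whose class is not counted, that gives: electronic reaction energy less 3.8 kcal/mol, margin 1.4 kcal/mol. Within the class, over 54 counted steps, the correction has its median at -4.9 kcal/mol; -5.3 kcal/mol to -4.5 kcal/mol holds four of five; the step told here stands inside that range. The reaction energy with zero-point energy of a further step of this class is estimated by its electronic reaction energy less 4.9 kcal/mol, the margin being 0.4 kcal/mol, as far as that range reaches from the median; it is the correction's spread that the margin measures: how accurate the reaction energy is at this level is another matter. Here the rule by the count of molecules yields 33.9 kcal/mol and the calculation 32.6 kcal/mol: a gap of 1.3 kcal/mol, inside that rule's margin of 1.4 kcal/mol. The class's rule on this step: 37.7 kcal/mol less 4.9 kcal/mol gives 32.8 kcal/mol, 0.2 kcal/mol from the computed 32.6 kcal/mol, inside the class's margin of 0.4 kcal/mol; on this step the class's rule is the closer of the two.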